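Which bonds have to be made and broken to take the ylide to the amine in `CO[C:3](=O)[CH-:8][N+:2](C)(C)[CH2:5][C:4](Br)=[CH2:7]>>CO[C:3](=O)[C@@H:8]([CH2:7][C:4](Br)=[CH2:5])[N:2](C)C`, and what stands on each side of the step?

C7-C8 forms and C5-N2 breaks. The step drawn here, read from left to right, is a [2,3]-sigmatropic rearrangement of an allylic sulfonium or ammonium ylide. On the reactant side stands an ammonium ylide: N2 carries the positive charge and C8, bonded to it, the negative one. N2 also holds two methyl groups and C5, a methylene carbon bonded to C4. C4 bears a bromine atom and is double-bonded to C7, a methylene end. C8 bears one hydrogen and C3, the carbonyl carbon of a methyl ester group. On the product side stands a neutral tertiary amine, with N2 holding C8 and the two methyl groups. C8 has four different substituents: the hydrogen, the ester group through C3, the dimethylamino group through N2, and the methylene carbon C7. It is a stereocentre, and the drawing gives it one configuration. C7 is bonded to C4, which bears the bromine atom. C4-C5 rises to a double bond and C7-C4 drops to a single bond. C5 is the methylene end of the product. Both formal charges of the ylide are gone.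

The comparison is of electronic energies in the gas phase; one set of geometries, optimised at B3LYP-D3(BJ)/def2-SVP, serves both levels; each reaction energy is taken between the reactant and the product, each at its lowest located minimum. At B3LYP-D3(BJ)/def2-SVP this step's reaction energy is -38.8 kcal/mol; at B3LYP-D3(BJ)/def2-TZVP it is -37.4 kcal/mol, a shift of +1.4 kcal/mol. In this class, with 67 steps counted, the median shift is +5.5 kcal/mol, with eight of ten between +1.5 kcal/mol and +6.6 kcal/mol; among those counted, this step lies under that span. For a further step of this class, add 5.5 kcal/mol to the value at B3LYP-D3(BJ)/def2-SVP, and the result estimates that step's reaction energy at B3LYP-D3(BJ)/def2-TZVP, with a margin of 4.0 kcal/mol (how far that span reaches from its median); the margin is on the shift between the two levels alone, not on how accurate either level is; the margin, 4.0 kcal/mol, is more than half of the median's 5.5 kcal/mol: the rule tells which way the reaction energy shifts rather than by how much. On this step: -38.8 kcal/mol plus 5.5 kcal/mol gives -33.3 kcal/mol; the value computed at B3LYP-D3(BJ)/def2-TZVP is -37.4 kcal/mol; the two values lie 4.1 kcal/mol apart, outside the margin; taken over unchanged, the value at B3LYP-D3(BJ)/def2-SVP would lie 1.4 kcal/mol from the one at B3LYP-D3(BJ)/def2-TZVP: closer than the rule's estimate.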